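`CC(C)/[CH:2]=[S+:7]/[O-:8].Fc1ccccc1[CH:3]=[CH2:9]>>CC(C)[C@H:2]1[S:7][O:8][CH2:9][C@@H:3]1c1ccccc1F`

`CC(C)/[CH:2]=[S+:7]/[O-:8].CN(C)C(=O)[CH:3]=[CH2:9]>>CC(C)[C@@H:2]1[S:7][O:8][CH2:9][C@H:3]1C(=O)N(C)C`

The pair shown is made of two reactions of a single class: from left to right as drawn, a 1,3-dipolar cycloaddition of a sulfine (a thiocarbonyl oxide) to an alkene each time.

The single change between the two reactions is the group on C3: a 2-fluorophenyl group in the 2-fluorophenyl member, a dimethylcarbamoyl group in the dimethylcarbamoyl member. The left-hand side of each reaction holds two separate molecules. One is the same sulfine in both members: C2 bears an isopropyl group and a hydrogen and is double-bonded to S7, which carries a positive formal charge and is bonded to O8, which carries a negative one. The other is an alkene, with C3 double-bonded to the unsubstituted methylene end C9. The right-hand side holds one neutral molecule with a ring of five atoms, running C2, S7, O8, C9, C3. Two new bonds close that ring: C2-C3 forms and O8-C9 forms. C2-S7 drops to a single bond, C3-C9 drops to a single bond, and the formal charges on S7 and O8 are gone. No bond between labelled atoms breaks. C2 and C3 are stereocentres in the product. The changed group sits directly on C3, one of the atoms whose bonds change, on both sides of each reaction: on the left as the substituent of the alkene, on the right as a substituent of the ring. In the 2-fluorophenyl member a phenyl ring carbon is bonded to C3, and the fluorine stands on the adjacent ring carbon. In the dimethylcarbamoyl member the carbonyl carbon is bonded to C3 and carries the oxygen and a nitrogen with two methyl groups.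

A difference of 1.0 kcal/mol or less is too close to call; above that, the lower reaction energy is the more negative or less positive one; reactants and products keep their gas-phase structures, and the solvent model is applied to these in a single-point calculation; both reaction energies are defined alike: the difference between the separate, relaxed molecules of the two sides, with the left-hand side subtracted; what is compared throughout is the electronic reaction energy at B3LYP-D3(BJ)/def2-SVP. In the gas phase, -43.7 kcal/mol is computed as the reaction energy of the 2-fluorophenyl member, -45.3 kcal/mol as that of the dimethylcarbamoyl member: a difference of 1.6 kcal/mol, and the dimethylcarbamoyl member lies lower. In a conductor-like polarizable continuum model of acetonitrile the reaction energy of the 2-fluorophenyl member is -39.7 kcal/mol and that of the dimethylcarbamoyl member -41.7 kcal/mol: the dimethylcarbamoyl member is lower in reaction energy by 2.0 kcal/mol. The difference, the dimethylcarbamoyl member's reaction energy less the 2-fluorophenyl member's, is what a formal exchange would cost or give: the dimethylcarbamoyl member's reaction forwards together with the 2-fluorophenyl member's backwards. The step from the gas phase to the conductor-like model of acetonitrile changes the reaction energy of the 2-fluorophenyl member by +4.0 kcal/mol and that of the dimethylcarbamoyl member by +3.6 kcal/mol; that takes the difference from -1.6 kcal/mol to -2.0 kcal/mol: a change of 0.4 kcal/mol. The count for this class covers 480 pairs built from 376 reactions: a pair's difference changes by a median of 0.6 kcal/mol, against 3.4 kcal/mol for a reaction energy alone, both as sizes; in eight pairs out of ten the change is 1.1 kcal/mol or less; of 374 pairs with a lower member in the gas phase, that member is still the lower in the conductor-like model of acetonitrile in 338, the other one in none, and the call is too close in 36; that count includes this pair. Looking ahead to the next pair of this class, the difference in the gas phase serves as the estimate in the conductor-like model of acetonitrile, to within 1.1 kcal/mol eight times out of ten; of the 374 ranked pairs the ranking survives in 338; one reaction energy alone shifts by 3.4 kcal/mol in the median, at least double the 0.6 kcal/mol of a difference; agreement between the two settings is counted; the accuracy of the continuum model is a separate matter. Held against that rule, this pair's difference changes by 0.4 kcal/mol, within the rule's 1.1 kcal/mol; in the gas phase as in the conductor-like model of acetonitrile, the lower reaction energy belongs to the dimethylcarbamoyl member.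

How often such an estimate holds was counted on some computed cases of the class; for further cases it may hold less often.

Oxidised sulfur needs a larger basis than def2-SVP. The gas-phase reaction energies are better taken from ωB97M-V/def2-TZVP, which on the same geometries gives -35.1 kcal/mol for the 2-fluorophenyl member and -36.6 kcal/mol for the dimethylcarbamoyl member.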